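I start with the groups on the reacting atoms in `C1CC1[N+:4](=[CH2:3])[O-:8].C[C:7](CO)=[CH2:1]>>C[C@:7]1(CO)[CH2:3][N:4](C2CC2)[O:8][CH2:1]1`. In the left-hand molecule, N4 carries the cyclopropyl group and a formal plus charge, and O8 sits next to it with a formal minus charge. C3 is a bare methylene end, double bonded to N4. In the other molecule, C7 bears a methyl group and a hydroxymethyl group, while C1 is a bare methylene end, double bonded to C7.

The new bonds are C3-C7 and O8-C1. They close a five-membered ring made of C7, C3, N4, O8 and C1. C3-N4 drops to a single bond, and so does C7-C1. The cyclopropyl group stays on N4, and the methyl and hydroxymethyl groups stay on C7, which is now a ring carbon. The product as drawn carries no formal charges.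

As drawn, from left to right, this step is a 1,3-dipolar cycloaddition of a nitrone to an alkene.

The transition state in the calculation is exo, with the methyl group as the reference group, and the reacting atoms form a ring of five atoms there.

When someone hands me a barrier for this saddle point, what exactly am I being told? How high is the climb, where does the count begin, and what happens to the number when the method changes?

Unless something else is named, an energy here is an electronic energy at ωB97M-V/def2-TZVP on geometries from B3LYP-D3(BJ)/def2-SVP in the gas phase and a barrier is counted from the separated molecules. On that footing, the climb to the saddle point comes out as a 15.6 kcal/mol barrier at ωB97M-V/def2-TZVP//B3LYP-D3(BJ)/def2-SVP in the gas phase, in electronic energy, above the separated molecules.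

That count begins with the two molecules apart. Where else can it begin? The same saddle point stands at a 19.9 kcal/mol barrier at ωB97M-V/def2-TZVP//B3LYP-D3(BJ)/def2-SVP in the gas phase, in electronic energy, above the complex of the two partners.

How far apart do the two zeros lie on the method that produced the geometries? Counted from the complex of the two partners the barrier in electronic energy at B3LYP-D3(BJ)/def2-SVP in the gas phase is 6.3 kcal/mol higher than counted from the separated molecules. Keep basis-set superposition in mind: with a double-zeta basis, partners that sit close use each other's basis functions, so the complex and the saddle point both come out a few kcal/mol too low relative to the separated molecules.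

Now I leave the structures alone and change the method. On the geometries optimised at B3LYP-D3(BJ)/def2-SVP, the saddle point's and those of the minima on both sides, the barrier in electronic energy above the separated molecules in the gas phase comes to 10.4 kcal/mol at B3LYP-D3(BJ)/def2-SVP, 15.4 kcal/mol at B3LYP-D3(BJ)/def2-TZVP, 13.5 kcal/mol at PBE0-D3(BJ)/def2-TZVP, 12.2 kcal/mol at ωB97X-D/def2-SVP and 15.6 kcal/mol at ωB97M-V/def2-TZVP.

Each of these can be set against the value from the method that produced the geometries. Going from B3LYP-D3(BJ)/def2-SVP to B3LYP-D3(BJ)/def2-TZVP//B3LYP-D3(BJ)/def2-SVP, in electronic energy in the gas phase, raises the barrier, counted from the separated molecules, by 5.0 kcal/mol. Next, going from B3LYP-D3(BJ)/def2-SVP to PBE0-D3(BJ)/def2-TZVP//B3LYP-D3(BJ)/def2-SVP, in electronic energy in the gas phase, raises the barrier, counted from the separated molecules, by 3.1 kcal/mol. Then, going from B3LYP-D3(BJ)/def2-SVP to ωB97X-D/def2-SVP//B3LYP-D3(BJ)/def2-SVP, in electronic energy in the gas phase, raises the barrier, counted from the separated molecules, by 1.8 kcal/mol.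

That leaves the far side of the saddle point, where the ring is closed. The step has a -18.5 kcal/mol reaction energy at B3LYP-D3(BJ)/def2-SVP in the gas phase, in electronic energy, between the minima at the two ends of the path. The step has a -24.2 kcal/mol reaction energy at ωB97M-V/def2-TZVP//B3LYP-D3(BJ)/def2-SVP in the gas phase, in electronic energy, between the minima at the two ends of the path.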